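Take the two drawn reactions side by side, and start with what sits where. You have a diene, `[CH2:1]=[CH:2][C:8](=[CH2:9])Br` in the bromo member and `[CH2:1]=[CH:2][C:8](=[CH2:9])C` in the methyl member, and both meet the same partner, `CC(=O)/[CH:3]=[CH:5]/Cl`, with an acetyl group on C3 and a chlorine on C5. Which bonds must change? C1-C3 and C9-C5 form, and these two new bonds close the ring of `CC(=O)[C@H:3]1[CH2:1][CH:2]=[C:8](Br)[CH2:9][C@@H:5]1Cl`. C1-C2, C8-C9 and C3-C5 each drop to a single bond, and C2-C8 rises to a double bond.

What differs between the members? One group only, the bromine or the methyl group on C8. C8 forms neither new bond, but it stands right next to C9, which does.

What would you guess from the drawings alone? The forecaster reasoned that the barrier would hinge on how well the group on C8 pushes electron density toward C9. It thought a methyl group would do this cleanly as a mild donor. The forecaster judged that bromine would pull inductively and donate only weakly, and it reasoned that this would leave the diene less nucleophilic. The forecaster expected the methyl member to have the lower barrier, and it expected the gap between the two to be clear.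

Energies are given in electronic energy at ωB97M-V/def2-TZVP//B3LYP-D3(BJ)/def2-SVP in the gas phase, unless something else is named, and a barrier is counted from the separated molecules. The blind forecast that the methyl member would have the lower barrier holds: the barrier in electronic energy above the separated molecules at ωB97M-V/def2-TZVP//B3LYP-D3(BJ)/def2-SVP in the gas phase for the methyl member, 16.8 kcal/mol, is lower than that for the bromo member, 17.9 kcal/mol. For the size of the gap, the blind forecast of 2.0 kcal/mol for the gap by which the methyl member would lie below the other, both barriers taken in electronic energy above the separated molecules at ωB97M-V/def2-TZVP//B3LYP-D3(BJ)/def2-SVP in the gas phase, came out 0.9 kcal/mol too large, which counts as a hit. In the calculation, the barrier in electronic energy above the separated molecules at ωB97M-V/def2-TZVP//B3LYP-D3(BJ)/def2-SVP in the gas phase of the bromo member lies 1.1 kcal/mol above that of the methyl member.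

Now open up the two transition states. By bond order is meant the Wiberg bond order in the IAO basis, by charge the IAO charge, at B3LYP-D3(BJ)/def2-SVP. Which new bond do you look at? Take C9-C5, on the carbon next to C8, and set it beside C1-C3. C9-C5 is further along than C1-C3 at the transition state of the bromo member, and at the transition state of the methyl member, C9-C5 is further along than C1-C3. And where on the path do the two saddle points stand? The transition state is early in both members.

How evenly do the two new bonds form? The synchronicity at the transition state of the methyl member, 0.69, is smaller than that at the transition state of the bromo member, 0.76. What about the shares of bond change and the charges on the four carbons at the ends of the new bonds? The two members are about the same in the mean share of their change in bond order that the two forming bonds have made, the charge on C1, the charge on C9, the charge on C3 and the charge on C5, all at the transition state.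

Where does the step end? The reaction energy in electronic energy between the separate, relaxed molecules of the two sides at ωB97M-V/def2-TZVP//B3LYP-D3(BJ)/def2-SVP in the gas phase for the methyl member, -48.9 kcal/mol, and that for the bromo member, -49.2 kcal/mol, are about the same.

And what do you see at the level used for the geometries? The barrier in electronic energy above the separated molecules at B3LYP-D3(BJ)/def2-SVP in the gas phase for the bromo member, 11.2 kcal/mol, is higher than that for the methyl member, 9.8 kcal/mol.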